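`N/[C:8]([N:1]=O)=[CH:6]\[NH2:9]`

Two bonds carry the step: C8-H6 forms and C6-H6 breaks. In the reactant `N/[C:8]([N:1]=O)=[CH:6]\[NH2:9]` the hydrogen H6 stands on C6, which also bears the amino nitrogen N9, and C6 is joined by a double bond to C8, the carbon that holds the nitroso nitrogen N1 and a further amino group. In the product `N[CH:8]([N:1]=O)[C-:6]=[NH2+:9]` the former H6 stands on C8. C6-C8 drops to a single bond, and C6-N9 rises to a double bond; as drawn, C6 then has a formal negative charge and N9 a formal positive one. The hydrogen thus passes between two neighbouring carbon atoms. At the saddle point, three of the five named atoms form a ring, and a bond that changes lies outside that ring.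

The saddle point and the minima on both sides of it were optimised at B3LYP-D3(BJ)/def2-SVP; every other level enters as a single point on those structures. What remains open is a matter of numbers. How high is the barrier of this hydrogen shift? By how much does the value differ when another level is applied to the same set of structures?

A convention is needed for what comes next: the level is B3LYP-D3(BJ)/def2-SVP in the gas phase and the energies are given in electronic energy, unless something else is named; a barrier is counted from the minimum at the reactant end of the path.

The shifts are taken in turn, beginning with the level that keeps the basis set of the optimisation. In electronic energy in the gas phase, the change from B3LYP-D3(BJ)/def2-SVP to B3LYP/def2-SVP//B3LYP-D3(BJ)/def2-SVP moves the barrier, counted from the minimum at the reactant end of the path, by 0.1 kcal/mol, which counts as about the same. The remaining level has another name in both of its parts. In electronic energy in the gas phase, the change from B3LYP-D3(BJ)/def2-SVP to M06-2X/def2-TZVP//B3LYP-D3(BJ)/def2-SVP lowers the barrier, counted from the minimum at the reactant end of the path, by 2.3 kcal/mol.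

The barriers themselves stand in the same order of levels: with the saddle point and the minima on both sides kept as optimised at B3LYP-D3(BJ)/def2-SVP, the barrier in electronic energy above the minimum at the reactant end of the path in the gas phase comes to 69.7 kcal/mol at B3LYP-D3(BJ)/def2-SVP, 69.6 kcal/mol at B3LYP/def2-SVP and 67.5 kcal/mol at M06-2X/def2-TZVP.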